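`[Cu:1]<-1(<-[CH2:5]=[CH:2]1C(=O)N(Cc1c(c2ccoc2c(c1)OC)OC)c1ccccc1)(<-[C:4]1N(C(C)=C(C)N1C)C)[B:3]1OC(C(C)(O1)C)(C)C`

The organic partner is a tertiary acrylamide, held side-on through its alkene C2-C5 on Cu1, in a copper boryl alkene complex: `[Cu:1]<-1(<-[CH2:5]=[CH:2]1C(=O)N(Cc1c(c2ccoc2c(c1)OC)OC)c1ccccc1)(<-[C:4]1N(C(C)=C(C)N1C)C)[B:3]1OC(C(C)(O1)C)(C)C>>[Cu:1](<-[C:4]1N(C(=C(N1C)C)C)C)[C@H:2]([CH2:5][B:3]1OC(C)(C(C)(O1)C)C)C(N(c1ccccc1)Cc1c(c2ccoc2c(OC)c1)OC)=O`. C2 bears the amide carbonyl and C5 is the terminal methylene, while the amide nitrogen carries a phenyl group and a dimethoxybenzofuranylmethyl group. In the starting complex Cu1 holds a tetramethyl imidazolylidene carbene. That carbene is attached through C4, and the remaining ligand on Cu1 is a pinacol boryl group, attached through B3. Which step does the drawing describe? What happens here is the shift of a boryl group from copper to the end carbon of a bound alkene. As drawn, C5-B3 forms, and Cu1-B3 and Cu1-C5 break. The end form is a copper alkyl: Cu1 is bonded to C4 and to C2, a stereocentre bearing the amide carbonyl and the methylene that now carries the pinacol boryl group. This is a single step of the cycle, from a complex treated as formed. The complex was treated as a singlet at all three points. The neural network potential OrbMol v2 gave both energies and geometries; OrbMol v2 was fitted to ωB97M-V/def2-TZVPD, and a small network taught at that level on like steps corrected geometries and energies alike. No other reactive group of the molecule was examined, and the direction of addition was fixed by the drawing and not found by the calculation, and the direction with Cu1 on C5 is not covered here.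

The forecaster was given the structures, the type of step, the method and a remark on the start, but no number. It judged the pinacol boryl group a strongly migrating ligand, with the empty orbital on B3 lying beside C5 while the carbene on C4 pushed electron density through copper into the alkene. The forecaster reasoned that the amide lowered and polarised the empty orbital of the alkene, making C5 the electrophilic end for boron and leaving C2 on copper as an alpha-carbonyl alkyl. It judged that this matched polarity and the preorganised triangle made the step easy, with no cost for bringing the alkene to the metal, and it traced the remaining climb to turning the alkene into the plane and to lost back-donation. It expected the benzofuranylmethyl and phenyl groups to add only slight strain, being remote from the forming bond. The forecaster reasoned further that trading a weak copper-boron bond and a pi bond for a strong carbon-boron bond and a copper-carbon bond, in a less crowded two-coordinate carbene copper alkyl, made the step strongly downhill, though the lost hold on the alkene trimmed this somewhat. It expected an early saddle point, with boron still firmly on copper.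

What does the step cost? Counting starts at the first minimum, with gas-phase electronic energy. The computation shows a climb of 3.2 kcal/mol to the saddle point. One initial conformer underlies the barrier. The guess for the barrier, 8.0 kcal/mol, came out 4.8 kcal/mol too high. Counted from the start, the final form is 30.4 kcal/mol lower. On the end minus the start the forecaster offered -28.0 kcal/mol, which is 2.4 kcal/mol too high. The electronic energies hold no zero-point energy.

How far has copper let go of boron? At the outset Cu1-B3 is 2.03 Å, at the top 2.04 Å, and the forecast of 2.15 Å for Cu1-B3 in the transition state was 0.11 Å too long. What happens to the hold on the alkene? Cu1-C5 passes from 1.99 Å through 1.98 Å at the top to 3.03 Å. At the outset Cu1-C2 is 2.10 Å, at the top 2.06 Å, at the finish 1.99 Å. At the outset C2-C5 is 1.40 Å, at the top 1.46 Å, at the finish 1.54 Å. What happens on the carbene side? Cu1-C4 reads 1.94 Å at the top, against 1.99 Å at the outset and 1.93 Å at the finish. What of the new bond? At the finish C5-B3 comes to 1.56 Å, and the saddle-point length of C5-B3 is left out, as the method fixes it less well.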